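I start with what is drawn: `Fc1cccc([N:6]=[N+:4]=[N-:1])c1.FC(F)(F)OC[C:3]#[CH:5]>>Fc1cccc(-[n:6]2[n:4][n:1][c:3](COC(F)(F)F)[cH:5]2)c1`. N6 sits on an aryl ring, and that ring has a fluorine meta to N6. N4 is the central nitrogen of the azide. N1 is the terminal one and carries no group. On the alkyne, C5 carries a hydrogen. C3 carries a methylene, and that methylene bears a trifluoromethoxy group. Two bonds must form: N6-C5 and N1-C3. The product holds a five-membered ring of three nitrogens and two carbons.

As drawn, from left to right, this step is a 1,3-dipolar cycloaddition of an azide to an alkyne.

Next I ask what someone would expect from these structures alone. The forecaster judged that both substituents would matter only mildly. It reasoned that the fluorine would slightly lower the electron density of the azide. The forecaster thought that the trifluoromethoxymethyl group would withdraw mildly through the saturated carbon. It concluded that neither partner would be strongly activated. The forecaster argued that conjugation with the ring would stabilise the dipole a little. It expected that to make the barrier somewhat higher. The forecaster reasoned that two pi bonds would be traded for the two new bonds. It expected a negative reaction energy from the new ring and the lost charge separation.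

Now I want numbers. I fix the convention first: unless something else is named, barriers are counted from the separated molecules and given in electronic energy, in the gas phase, at ωB97M-V/def2-TZVP//B3LYP-D3(BJ)/def2-SVP. The calculation gives an 18.1 kcal/mol barrier in electronic energy above the separated molecules at ωB97M-V/def2-TZVP//B3LYP-D3(BJ)/def2-SVP in the gas phase. The blind forecast of 25.0 kcal/mol for the barrier in electronic energy above the separated molecules at ωB97M-V/def2-TZVP//B3LYP-D3(BJ)/def2-SVP in the gas phase proved 6.9 kcal/mol too high.

That is the bare electronic energy, so I go through the other kinds one at a time. Zero-point energy is the energy of vibration that a molecule keeps even in its lowest state. With that term in, I have an 18.6 kcal/mol barrier in electronic energy with zero-point energy above the separated molecules at ωB97M-V/def2-TZVP//B3LYP-D3(BJ)/def2-SVP in the gas phase.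

Enthalpy is my next stop. I write down an 18.5 kcal/mol barrier in enthalpy above the separated molecules at ωB97M-V/def2-TZVP//B3LYP-D3(BJ)/def2-SVP in the gas phase. At B3LYP-D3(BJ)/def2-SVP in the gas phase, enthalpy in place of electronic energy moves the barrier, counted from the separated molecules, by 0.4 kcal/mol: the two values count as about the same.

Now free energy. I note a 30.0 kcal/mol barrier in free energy (harmonic, 1 atm) above the separated molecules at ωB97M-V/def2-TZVP//B3LYP-D3(BJ)/def2-SVP in the gas phase. At B3LYP-D3(BJ)/def2-SVP in the gas phase, free energy (harmonic, 1 atm) in place of electronic energy raises the barrier, counted from the separated molecules, by 11.9 kcal/mol.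

The low modes get their own treatment. That step leaves me with a 32.0 kcal/mol barrier in free energy (low modes after Grimme, 1 atm) above the separated molecules at ωB97M-V/def2-TZVP//B3LYP-D3(BJ)/def2-SVP in the gas phase.

The standard state is the last switch. The harmonic treatment gives a 28.1 kcal/mol barrier in free energy (harmonic, 1 M) above the separated molecules at ωB97M-V/def2-TZVP//B3LYP-D3(BJ)/def2-SVP in the gas phase. The low-mode treatment gives a 30.1 kcal/mol barrier in free energy (low modes after Grimme, 1 M) above the separated molecules at ωB97M-V/def2-TZVP//B3LYP-D3(BJ)/def2-SVP in the gas phase.

I have the climb. Now I look at where the step leads.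

The step shows a reaction energy of -70.7 kcal/mol in electronic energy between the minima at the two ends of the path at ωB97M-V/def2-TZVP//B3LYP-D3(BJ)/def2-SVP in the gas phase. The step also shows a reaction energy of -68.9 kcal/mol in electronic energy between the minima at the two ends of the path at B3LYP-D3(BJ)/def2-SVP in the gas phase. The calculation ends on a reaction energy of -74.3 kcal/mol in electronic energy between the separate, relaxed molecules of the two sides at ωB97M-V/def2-TZVP//B3LYP-D3(BJ)/def2-SVP in the gas phase. The blind forecast of -60.0 kcal/mol for the reaction energy in electronic energy between the separate, relaxed molecules of the two sides at ωB97M-V/def2-TZVP//B3LYP-D3(BJ)/def2-SVP in the gas phase proved 14.3 kcal/mol too high.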